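`N#CC[S:9](=O)CC#N.N#Cc1ccc([C:6](=[O:4])[O:1][OH:7])cc1`

We have four bonds to watch on the board, S9-O7 and H7-O4 to make, O7-H7 and O7-O1 to break, in `N#CC[S:9](=O)CC#N.N#Cc1ccc([C:6](=[O:4])[O:1][OH:7])cc1>>N#CC[S:9](=O)(CC#N)=[O:7].N#Cc1ccc([C:6]([OH:4])=[O:1])cc1`. As drawn, from left to right, this step is an oxidation of a sulfoxide to a sulfone by a peracid. The barrier is computed for the neutral sulfoxide and the neutral peracid in the gas phase, so it gives no rate, and this step alone does not show how a sulfoxide compares with its sulfide. Partner A is `N#CC[S:9](=O)CC#N`, which bears S9, and partner B is `N#Cc1ccc([C:6](=[O:4])[O:1][OH:7])cc1`, which bears O1, O4, C6, O7 and H7.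

Let us read the drawing slowly. In partner A, S9 already carries one oxygen and two methylene arms, and each arm ends in a cyano group. In partner B, C6 stands on a six-membered ring with a cyano group at the opposite ring position. C6 carries O4 as its carbonyl oxygen and O1 by a single bond, O1 is joined to O7, and O7 holds H7. So O7 has to leave O1 and land on S9, while H7 has to leave O7 and land on O4. In the product as drawn, O1 is the carbonyl oxygen on C6 and O4 holds the hydrogen.

Do these events share one saddle point, or does something sit between them? The path runs in one stage.

Now the transition state: how stretched is each link? The optimised structure has lengths of 2.02 Å for S9-O7 and 1.56 Å for H7-O4 and 1.03 Å for O7-H7 and 1.83 Å for O7-O1 at the transition state. For comparison, the reactant end of the path has an O7-O1 distance of 1.42 Å at the reactant end of the path and an O7-H7 distance of 0.99 Å. The two new bonds finish with an S9-O7 distance of 1.47 Å at the product end of the path and an H7-O4 distance of 0.99 Å.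

How far has each bond come in its change? By bond order is meant the Wiberg bond order in the IAO basis, by charge the IAO charge, at B3LYP-D3(BJ)/def2-SVP. O7-O1 has made 51% of its change in bond order at the transition state, and S9-O7 has made 35% of its change in bond order. For the hydrogen, H7-O4 has made 17% of its change in bond order, and O7-H7 has made 14% of its change in bond order.

In what sequence do they move? Along the path O7-O1 changes before S9-O7, and along the path O7-H7 lags behind O7-O1. Along the path H7-O4 and O7-H7 change together. Where does that place the transition state between the two ends? The transition state is early.

Which partner gives electrons as O7 passes across? Partner A has given up 0.42 e of charge at the transition state, and partner B has taken up 0.42 e of charge at the transition state. On the receiving atom of the transfer we compare S9 with a charge of 1.08 e at the reactant end of the path with S9 with a charge of 1.34 e at the transition state.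

How high is the climb to this point? Unless the sentence names something else, read every energy as electronic energy at ωB97M-V/def2-TZVP on geometries from B3LYP-D3(BJ)/def2-SVP in the gas phase and every barrier as measured from the complex of the two partners. The calculation gives a barrier that comes to 29.8 kcal/mol in electronic energy above the complex of the two partners at ωB97M-V/def2-TZVP//B3LYP-D3(BJ)/def2-SVP in the gas phase.

And where does the step end? We arrive at a reaction energy that comes to -71.7 kcal/mol in electronic energy between the minima at the two ends of the path at ωB97M-V/def2-TZVP//B3LYP-D3(BJ)/def2-SVP in the gas phase.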